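Start with the ring of six reacting atoms at the saddle point of this step: `[NH2:5][CH2:7][CH2:9][CH:8]=[CH2:2]>>[NH:5]=[CH2:7].[CH3:2][CH:8]=[CH2:9]`. A carbon-hydrogen bond forms, a carbon-carbon bond breaks, a hydrogen-nitrogen bond breaks, a carbon-carbon single bond becomes a double bond, a carbon-nitrogen single bond becomes a double bond and a carbon-carbon double bond becomes a single bond: this pattern the step shares with the other members of its class, steps that start from one molecule, all from two public data sets, all recomputed at one level. The class takes in which changing bonds share an atom and leaves out all else in a structure; in size the members go up to 10 non-hydrogen atoms.

Which atoms make up that ring? You have H5, N5, C7, C9, C8 and C2. Now read the reactant, an open chain of four carbons. N5 stands as an amino group on C7, C7 and C9 are methylene carbons joined by a single bond, and C9 is bonded to C8, which carries a double bond to the methylene end C2. What else sits on the reacting atoms? Hydrogens alone: N5 carries one beside H5, and C8 carries one. There is no further substituent anywhere in the molecule.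

Which bonds change? N5-H5 breaks and C2-H5 forms. C7-C9 breaks, and that divides the chain into two molecules. C7-N5 rises to a double bond, C8-C9 rises to a double bond, and C2-C8 drops to a single bond. What do you get? You get the imine `[CH2:7]=[NH:5]`, whose N5 bears one hydrogen, and propene `[CH2:9]=[CH:8][CH3:2]`, whose C2 is now a methyl carbon bearing the former H5.

The two barriers told here count from the minimum at the reactant end of the path; in this class one molecule passes through the saddle point; all at B3LYP-D3(BJ)/def2-SVP, geometries and harmonic frequencies too, as an ideal gas at 298.15 K and 1 atm. The Gibbs free energy of activation is the electronic barrier plus the changes in zero-point energy and thermal enthalpy, plus the entropy term, which is minus the temperature times the change in entropy. This step's barrier goes from 46.3 kcal/mol in electronic energy to 42.4 kcal/mol in free energy: by -3.9 kcal/mol. Counted over 44 of the class's steps, the correction has a median of -4.2 kcal/mol; the middle four fifths reach from -5.0 kcal/mol to -2.7 kcal/mol; the step told here lies inside that range. Taking 4.2 kcal/mol off the electronic barrier of each of these steps gave the one in free energy to within 1.5 kcal/mol in at least four cases in five: the margin to keep. Applied here the rule yields 42.1 kcal/mol, the calculation 42.4 kcal/mol; that leaves 0.3 kcal/mol, which is inside the margin. B3LYP-D3(BJ)/def2-SVP puts this step's electronic barrier too low: on the same geometries ωB97M-V/def2-TZVP gives 53.9 kcal/mol.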